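`C/[N:7]=[CH:6]/[CH:8]=[CH:3]\[O:5][C:4](=O)CC#N`

N7-C4 has to be made and O5-C4 has to be broken to get across `C/[N:7]=[CH:6]/[CH:8]=[CH:3]\[O:5][C:4](=O)CC#N>>C[N:7](/[CH:6]=[CH:8]\[CH:3]=[O:5])[C:4](=O)CC#N`. As drawn, from left to right, this step is a 1,5-shift of an acyl group from oxygen to nitrogen. On the left stands an open chain that is an imine at one end and an enol ester at the other: N7 is the imine nitrogen with a methyl group on it, and O5 is the ester oxygen holding the acyl group through C4. That acyl group is cyanoacetyl: C4 is its carbonyl carbon and bears a cyanomethyl group. Three carbons, C6, C8 and C3, link N7 to O5. The right side is an amide at N7 and an aldehyde at C3, with the cyanoacetyl group on the nitrogen and O5 as the aldehyde oxygen. Along the link the drawn double bonds swap places: N7-C6 drops to a single bond, C6-C8 rises to a double bond, C8-C3 drops to a single bond, and C3-O5 rises to a double bond. N7 goes from an imine nitrogen with two neighbours to a nitrogen with three carbon neighbours, and O5 goes from a bridging oxygen to the terminal oxygen of a carbonyl. Throughout this class one molecule becomes another; for both reaction energies the reactant side's energy is taken off the product side's: a difference between the reactant and the product, each at its lowest located minimum; the geometries, the harmonic frequencies and the energies all come from one level, B3LYP-D3(BJ)/def2-SVP in the gas phase; free energies are for ideal gases at 298.15 K, each species at 1 atm. The correction of this step is +1.9 kcal/mol: its reaction energy is -8.5 kcal/mol in electronic energy and -6.6 kcal/mol in free energy. +1.1 kcal/mol is the entropy term by itself: with the count of molecules unchanged, translation carries over and rotation nearly so; zero-point energy and thermal enthalpy make up the other +0.8 kcal/mol of the correction. Over 14,077 computed steps of every class in which one molecule becomes another (up to 26 non-hydrogen atoms), the median of the corrections is 0.0 kcal/mol and four in five fall between -1.7 kcal/mol and +2.8 kcal/mol; without a class to go by, the estimate is the electronic reaction energy itself, give or take 2.8 kcal/mol. +1.4 kcal/mol is the median correction of 156 counted steps of this one class; four in five of them lie from +0.5 kcal/mol to +2.4 kcal/mol; this step lies inside that range. To estimate the reaction energy in free energy of a further step of this class, add 1.4 kcal/mol to its electronic reaction energy and allow 1.0 kcal/mol, as far as that range reaches from the median; such a margin covers the correction alone and says nothing of how accurate either reaction energy is. On this step the coarser rule adds nothing: -8.5 kcal/mol against -6.6 kcal/mol computed, 1.9 kcal/mol apart, inside the coarser rule's margin of 2.8 kcal/mol. By the class's median, -8.5 kcal/mol plus 1.4 kcal/mol, the estimate for this step is -7.1 kcal/mol: a gap of 0.5 kcal/mol to the computed -6.6 kcal/mol, inside the class's margin of 1.0 kcal/mol; of the two the class's rule lands nearer.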